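How do the atoms of this step rearrange, and what margin do I keep on its barrier?

Let us begin with the groups drawn around the reacting atoms in `CC[C:5](=[O:8])[Si:2](C)(C)C>>CC[C:5][O:8][Si:2](C)(C)C`. The step drawn here, read from left to right, is a 1,2-shift of silicon from carbon to oxygen in an acylsilane. On the left, C5 is a carbonyl carbon: it has a double bond to O8, an ethyl group, and a single bond to Si2, which bears three methyl groups. On the right, the product is a carbene: C5 has two neighbours alone, the ethyl group and O8. The Si2-C5 bond breaks, a new Si2-O8 bond forms, and C5-O8 drops to a single bond.

Barriers are heights above the reactant at its lowest located minimum; the barriers told here are electronic energies, all at B3LYP-D3(BJ)/def2-SVP; every structure stays as optimised in the gas phase; a solvent model changes the energy alone. The barrier of this step is 37.8 kcal/mol in the gas phase, 39.7 kcal/mol in a conductor-like polarizable continuum model of acetonitrile; that makes a shift of +1.9 kcal/mol. Across the 105 steps counted in this class, the shifts centre on a median of +1.0 kcal/mol, with eight of ten inside +0.2 kcal/mol to +1.7 kcal/mol; this step belongs to those counted and lies above that span. As for a further step of this class, the barrier in the conductor-like model of acetonitrile is estimated as the one in the gas phase plus 1.0 kcal/mol; the margin on that is 0.8 kcal/mol, the farthest that the span runs from its median; such a margin leaves the continuum model's own error aside; at 0.8 kcal/mol the margin is over half of the median's 1.0 kcal/mol: the rule says which way the barrier shifts rather than how far. Carried out on this step, the rule gives 37.8 kcal/mol plus 1.0 kcal/mol, that is 38.8 kcal/mol; the barrier computed in the conductor-like model of acetonitrile is 39.7 kcal/mol, so that 0.9 kcal/mol lies between the two, outside the margin; had nothing been added, 1.9 kcal/mol would lie between the two. B3LYP-D3(BJ)/def2-SVP puts this step's gas-phase barrier too high: on the same geometries ωB97M-V/def2-TZVP gives 30.7 kcal/mol.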